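`N#CC[C:1]#[N+:8][S-:6].CS[CH:2]=[CH2:3]`

Two new bonds have to be made, C1-C3 and S6-C2, and the reaction as drawn is `N#CC[C:1]#[N+:8][S-:6].CS[CH:2]=[CH2:3]>>CS[C@@H:2]1[S:6][N:8]=[C:1](CC#N)[CH2:3]1`. No bond breaks outright. C3-C2 drops to a single bond. C1-N8 is drawn triple on the left and double on the right. In the drawing, N8 carries the positive charge and S6 the negative one, and both charges are gone on the right. C1 holds the methylene that bears the cyano group. C2 holds the sulfur with its methyl group. The product carries a five-membered ring.

The step drawn here, read from left to right, is a 1,3-dipolar cycloaddition of a nitrile sulfide to an alkene.

Now my question: how high is the barrier? One saddle point can carry several correct numbers. Which kind of energy do I quote? From which zero do I count? I will take these in turn and commit to each entry as I go.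

I need a baseline, and I fix it now: energies are given in electronic energy at ωB97M-V/def2-TZVP//B3LYP-D3(BJ)/def2-SVP in the gas phase, unless something else is named, and a barrier is counted from the separated molecules. The calculation gives a barrier in electronic energy above the separated molecules at ωB97M-V/def2-TZVP//B3LYP-D3(BJ)/def2-SVP in the gas phase that comes to 4.5 kcal/mol.

What does zero-point motion do to that? With the zero-point term in place, I write down a barrier in electronic energy with zero-point energy above the separated molecules at ωB97M-V/def2-TZVP//B3LYP-D3(BJ)/def2-SVP in the gas phase that comes to 5.6 kcal/mol. And enthalpy? My next entry is a barrier in enthalpy above the separated molecules at ωB97M-V/def2-TZVP//B3LYP-D3(BJ)/def2-SVP in the gas phase that comes to 5.1 kcal/mol.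

The free energy of activation is the difference in free energy between the saddle point and the starting state, the quantity that enters the rate of the step. The harmonic treatment brings me to a barrier in free energy (harmonic, 1 atm) above the separated molecules at ωB97M-V/def2-TZVP//B3LYP-D3(BJ)/def2-SVP in the gas phase that comes to 18.1 kcal/mol. How much hangs on the low modes? Treating them the other way, I note a barrier in free energy (low modes after Grimme, 1 atm) above the separated molecules at ωB97M-V/def2-TZVP//B3LYP-D3(BJ)/def2-SVP in the gas phase that comes to 18.8 kcal/mol. Does the standard state matter? With the harmonic modes again, I write a barrier in free energy (harmonic, 1 M) above the separated molecules at ωB97M-V/def2-TZVP//B3LYP-D3(BJ)/def2-SVP in the gas phase that comes to 16.2 kcal/mol. With both changes in place, I end this series on a barrier in free energy (low modes after Grimme, 1 M) above the separated molecules at ωB97M-V/def2-TZVP//B3LYP-D3(BJ)/def2-SVP in the gas phase that comes to 16.9 kcal/mol.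

Where does the count start? So far I have used one zero. The two partners also form a complex, and that gives me a second zero. Starting from it, I write a barrier in electronic energy above the complex of the two partners at ωB97M-V/def2-TZVP//B3LYP-D3(BJ)/def2-SVP in the gas phase that comes to 13.5 kcal/mol. Counted from the complex of the two partners the barrier in electronic energy at B3LYP-D3(BJ)/def2-SVP in the gas phase is 11.5 kcal/mol higher than counted from the separated molecules. The depth of the complex is no sharp number here: in a double-zeta basis close partners borrow each other's basis functions, and that lowers both the complex and the transition state by a few kcal/mol against the separated molecules. For the free energy from the complex, I take a barrier in free energy (harmonic, 1 M) above the complex of the two partners at ωB97M-V/def2-TZVP//B3LYP-D3(BJ)/def2-SVP in the gas phase that comes to 15.7 kcal/mol.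

Where does the step lead? It ends in the ring.

I record a reaction energy in electronic energy between the minima at the two ends of the path at ωB97M-V/def2-TZVP//B3LYP-D3(BJ)/def2-SVP in the gas phase that comes to -48.7 kcal/mol.

I also record a reaction energy in electronic energy between the minima at the two ends of the path at B3LYP-D3(BJ)/def2-SVP in the gas phase that comes to -38.6 kcal/mol.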